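The bonds to be made in `COc1ccc([C:2](=[O:9])[CH:8]=[C:10]=[O:3])cc1.CO[C:6]#[CH:5]>>COc1ccc(-[c:2]2[o:9][c:6](OC)[cH:5][c:10](=[O:3])[cH:8]2)cc1` are O9-C6 and C10-C5. As drawn, from left to right, this step is a [4+2] cycloaddition of an alpha-oxoketene with an alkyne to a 4H-pyran-4-one. The alpha-oxoketene `COc1ccc([C:2](=[O:9])[CH:8]=[C:10]=[O:3])cc1` brings four of the atoms of the new ring: the carbonyl oxygen O9, the carbonyl carbon C2, the methine carbon C8 and the ketene carbon C10. C2 bears a benzene ring with a methoxy group para to it, and it is joined to O9 by a double bond and to C8 by a single bond. C8 carries one hydrogen and is joined by a double bond to C10, which holds O3 by another double bond and carries no hydrogen. The alkyne `[CH:5]#[C:6]OC` brings the other two ring atoms, C6 and C5, joined by a triple bond. C6 bears a methoxy group through its oxygen, and C5 carries the terminal hydrogen. The benzene ring is the one ring in the two reactants. The new O9-C6 bond joins the carbonyl oxygen to the methoxy-bearing alkyne carbon, and the new C10-C5 bond joins the ketene carbon to the hydrogen-bearing alkyne carbon. O9-C2 drops to a single bond, C2-C8 rises to a double bond, C8-C10 drops to a single bond, and the triple bond C6-C5 becomes a double bond. No bond of the reactants breaks. The product `COc1ccc(-[c:2]2[cH:8][c:10](=[O:3])[cH:5][c:6](OC)[o:9]2)cc1` holds the new six-membered ring, with O9 as its one ring oxygen and O3 as a carbonyl oxygen outside the ring on C10; C2 keeps the methoxyphenyl group and C6 its methoxy group. Electronic energies in the gas phase, barriers from the separated molecules; both levels on geometries from B3LYP-D3(BJ)/def2-SVP. Between B3LYP-D3(BJ)/def2-SVP and ωB97M-V/def2-TZVP this step's barrier moves by +6.9 kcal/mol: from 3.4 kcal/mol to 10.3 kcal/mol. Eight of ten of the 127 steps of its class computed alike show a move between +6.1 kcal/mol and +8.2 kcal/mol, with a median of +7.4 kcal/mol: this step lies inside that span. For a next step of this class computed alike: add the class's median to the barrier at B3LYP-D3(BJ)/def2-SVP and allow for 1.3 kcal/mol: in eight of ten or more of these steps the sum lay that near the barrier at ωB97M-V/def2-TZVP. For this step the sum is 10.8 kcal/mol and the barrier at ωB97M-V/def2-TZVP 10.3 kcal/mol: 0.5 kcal/mol apart, within the allowance; taken as it is, the barrier at B3LYP-D3(BJ)/def2-SVP misses that at ωB97M-V/def2-TZVP by 6.9 kcal/mol; this step is itself among the 127 steps counted.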